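Let us begin with what both paths have in common, and put the two partners on the board: `[CH2:1]=[N+:3]=[N-:5]` and `C[C:8](C)=[CH:7]C1CCCC1`. One partner is a chain of three heavy atoms, C1, N3 and N5, with a positive formal charge on N3 and a negative one on N5. The labels stay with these atoms in every drawing: C1 is the methylene end, N5 is the terminal nitrogen, and N3 stands between them. The other partner has a double bond between C7 and C8. C7 carries one hydrogen and the cyclopentyl ring, while C8 carries two methyl groups. On either path, each end of the chain must find one end of that double bond, and a five-membered ring closes. In either product, C7-C8 drops to a single bond, and C1-N3 drops to a single bond as well. The two nitrogens stay joined in the ring, with a double bond drawn between them.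

Now the fork. C7 and C8 carry different groups, and the chain has two different ends, which gives us two ways to line the partners up. Here is one of them, the methyl-bearing carbon at nitrogen path, drawn in full: `[CH2:1]=[N+:3]=[N-:5].C[C:8](C)=[CH:7]C1CCCC1>>C[C:8]1(C)[N:5]=[N:3][CH2:1][C@H:7]1C1CCCC1`. C1-C7 forms and N5-C8 forms, giving `C[C:8]1(C)[N:5]=[N:3][CH2:1][C@H:7]1C1CCCC1`. We walk around its ring from C8 to N5, N3, C1, C7 and back to C8. Here is the other, the methyl-bearing carbon at carbon path: `[CH2:1]=[N+:3]=[N-:5].C[C:8](C)=[CH:7]C1CCCC1>>C[C:8]1(C)[CH2:1][N:3]=[N:5][C@@H:7]1C1CCCC1`. C1-C8 forms and N5-C7 forms, giving `C[C:8]1(C)[CH2:1][N:3]=[N:5][C@@H:7]1C1CCCC1`. This time the walk goes from C8 to C1, N3, N5, C7 and back to C8. Both products hold the same atoms, and they differ in which atoms neighbour which.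

Three questions stay open on our board. How far have the new bonds come at each saddle point? How high is each barrier? And how do the two products compare in energy?

The bond orders are of Wiberg's kind, in the IAO basis, at B3LYP-D3(BJ)/def2-SVP. At either transition state, the reacting atoms form a ring of five atoms. We start with the pairing of C1 with C7 and of N5 with C8. Its saddle point shows 2.27 Å for C1-C7 and 2.30 Å for N5-C8 at the transition state of the methyl-bearing carbon at nitrogen path. How far has each new bond travelled? C1-C7 has made 35% of its change in bond order, and N5-C8 has made 29% of its change in bond order.

Now we turn the chain end for end, with C1 meeting C8 and N5 meeting C7. Here the optimised structure has 2.23 Å for C1-C8 and 2.32 Å for N5-C7 at the transition state of the methyl-bearing carbon at carbon path. And how far have these two bonds travelled? C1-C8 has made 36% of its change in bond order, and N5-C7 has made 30% of its change in bond order. Where does this place the saddle points along their paths? The transition state is early in both paths.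

We come to the second question on the board, the heights of the barriers. What follows is electronic energy at ωB97M-V/def2-TZVP on geometries from B3LYP-D3(BJ)/def2-SVP in the gas phase, with each barrier counted from the separated molecules, wherever nothing else is named. We set the two saddle points side by side. From the methyl-bearing carbon at carbon path to the methyl-bearing carbon at nitrogen path the barrier in electronic energy above the separated molecules at ωB97M-V/def2-TZVP//B3LYP-D3(BJ)/def2-SVP in the gas phase goes down by 1.5 kcal/mol, from 20.4 kcal/mol to 18.9 kcal/mol. For the fork we drew, the methyl-bearing carbon at nitrogen path is favoured over the methyl-bearing carbon at carbon path, of the paths computed.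

That leaves the two products. The reaction energy in electronic energy between the separate, relaxed molecules of the two sides at ωB97M-V/def2-TZVP//B3LYP-D3(BJ)/def2-SVP in the gas phase on the methyl-bearing carbon at nitrogen path, -40.1 kcal/mol, is lower than that on the methyl-bearing carbon at carbon path, -38.4 kcal/mol. One further look at the two saddle points closes our board. The barrier in electronic energy above the separated molecules at B3LYP-D3(BJ)/def2-SVP in the gas phase on the methyl-bearing carbon at carbon path, 16.5 kcal/mol, is higher than that on the methyl-bearing carbon at nitrogen path, 15.2 kcal/mol.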